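`CCC(=O)[C:9]1=[CH:2][CH:1]=[CH:6][S:7][C:3]1(C)C>>CCC(=O)[C:9](/[CH:2]=[CH:1]\[CH:6]=[S:7])=[C:3](C)C`

`C[C:3]1(C)[CH:9]=[CH:2][CH:1]=[CH:6][S:7]1>>C[C:3](C)=[CH:9]/[CH:2]=[CH:1]\[CH:6]=[S:7]`

The pair shown is made of two reactions of a single class: from left to right as drawn, a six-electron ring opening of a 2H-thiopyran, in which the bond from sulfur to the saturated ring carbon breaks, to an open-chain thiocarbonyl compound with a cis middle double bond each time.

One group separates the two reactions: C9 carries a propanoyl group in the propanoyl member and a hydrogen atom in the hydrogen member. On the left-hand side of each reaction stands a six-membered ring with one sulfur atom in it. Read round from sulfur, its atoms are S7, C3, C9, C2, C1 and C6, with double bonds drawn at C9-C2 and C1-C6. On the right-hand side stands an open chain with the atoms in the order C3, C9, C2, C1, C6, S7, and S7 stands at its end, bonded to C6 alone. In both members, S7-C3 breaks. S7-C6, C3-C9 and C2-C1 each rise to a double bond, and C9-C2 and C1-C6 each drop to a single bond. The propanoyl group is bonded to C9 through its carbonyl carbon. The changed group therefore stands directly on an atom whose bonds change, on both sides of the reaction. On the left-hand side that atom is a ring carbon next to C3, and on the right-hand side it is a chain carbon double-bonded to C3.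

Both reaction energies are defined alike: the difference between the reactant and the product, each at its lowest located minimum, with the left-hand side subtracted; the structures of reactants and products were optimised once, at B3LYP-D3(BJ)/def2-SVP, and both levels use them; gas phase and electronic energy are common to the four reaction energies; two reaction energies within 1.0 kcal/mol of each other are too close to call; otherwise the more negative one is named as the lower.

The propanoyl member has a reaction energy of 18.3 kcal/mol at B3LYP-D3(BJ)/def2-SVP, the hydrogen member one of 10.9 kcal/mol; the difference comes to 7.4 kcal/mol, and the lower value belongs to the hydrogen member.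

Taken at B3LYP-D3(BJ)/def2-TZVP, the reaction energy is 17.5 kcal/mol in the propanoyl member's case and 10.0 kcal/mol in the hydrogen member's: a difference of 7.5 kcal/mol, and the hydrogen member lies lower.

Run the hydrogen member's reaction forwards and the propanoyl member's backwards, on paper: the energy of that exchange is the hydrogen member's reaction energy less the propanoyl member's.

As the level changes, the propanoyl member's reaction energy shifts by -0.8 kcal/mol, the hydrogen member's by -0.9 kcal/mol; the difference was -7.4 kcal/mol and becomes -7.5 kcal/mol: a change of 0.1 kcal/mol.

For this class the count runs over 263 pairs, which draw on 242 reactions: 0.4 kcal/mol is the median size of a difference's change, 0.6 kcal/mol that of a reaction energy's shift; in eight pairs out of ten the change is 0.7 kcal/mol or less; a lower member can be named at B3LYP-D3(BJ)/def2-SVP in 222 pairs: at B3LYP-D3(BJ)/def2-TZVP the same member is lower in 216, the other in none, and the call is too close in 6; that count includes this pair.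

For a pair of the class that was not counted, take the difference at B3LYP-D3(BJ)/def2-TZVP to be its value at B3LYP-D3(BJ)/def2-SVP: within 0.7 kcal/mol of that value eight times out of ten; in 216 of the 222 ranked pairs the lower member stays the same; the 0.4 kcal/mol of a difference compares with 0.6 kcal/mol for a reaction energy on its own: larger, though not double; the counts compare one setting with the other and give no verdict on either level.

For this pair the rule is off by 0.1 kcal/mol, a miss within the 0.7 kcal/mol that covers eight pairs in ten; and the hydrogen member keeps the lower reaction energy from B3LYP-D3(BJ)/def2-SVP to B3LYP-D3(BJ)/def2-TZVP.

How often such an estimate holds was counted on some computed cases of the class; for further cases it may hold less often.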